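Question: for the ring opening `O[C@H:7]1COC=[N:2][CH2:4]1>>O[CH2:7]COC=[N+:2]=[CH-:4]`, describe from the structures which bonds change, and follow the computed path from the reactant end to the product end.

The reactant `O[C@H:7]1COC=[N:2][CH2:4]1` is a six-membered ring that holds one oxygen atom and one nitrogen atom. C7 is a ring carbon that bears the hydroxyl group; its ring neighbours are C4 and a methylene group that leads on to the ring oxygen. C4 is a methylene carbon, bonded to C7, to H4 and to N2. N2 is doubly bonded to the carbon that also carries the ring oxygen. The product `O[CH2:7]COC=[N+:2]=[CH-:4]` is an open chain. In it C7 has become a methylene carbon next to the hydroxyl group, and C4 stands at the chain end, drawn with a negative formal charge beside a positively charged N2.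

Comparing the two drawings gives the list of changes. The ring bond C7-C4 breaks. H4 leaves its carbon, so C4-H4 breaks, and C7-H4 forms. N2-C4, drawn single in the ring, rises to a double bond in the chain. C7, C4 and H4 make up a three-membered ring of reacting atoms at the saddle point, and N2-C4 lies outside that ring.

Three things are open. Where on the path does the transition state lie? How do the three bonds around H4 stand relative to one another there? How high is the barrier?

Two conventions come in here. For the bonding measures, charges are IAO charges and bond orders are Wiberg bond orders in the IAO basis. For the energies, the level is B3LYP-D3(BJ)/def2-SVP in the gas phase and the energies are given in electronic energy, unless something else is named; a barrier is counted from the minimum at the reactant end of the path.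

The thing to look at on the reactant side is the ring bond and the position of H4 between its two carbons: at 23% of the stretch of the path in which the bonds change the electronic energy at B3LYP-D3(BJ)/def2-SVP in the gas phase is 61.6 kcal/mol above the minimum at the reactant end of the path, with C7-H4 at 2.04 Å (bond order 0.02), C4-H4 at 1.09 Å (0.92), C7-C4 at 2.23 Å (0.71).

Next comes the location of the saddle point. The computed path shows that the transition state lies at 49% of the stretch of the path in which the bonds change, and judged by how far the bond changes have come, the transition state is central. As for the bonds there, at the transition state, C7-C4 is further along than C7-H4, and C7-C4 is further along than C4-H4 at the transition state. Does the path pause anywhere on the way? In the calculation, the path runs in one stage.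

The height of the saddle point is a barrier in electronic energy above the minimum at the reactant end of the path at B3LYP-D3(BJ)/def2-SVP in the gas phase that comes to 81.8 kcal/mol. A single-point energy on the same geometry gives a barrier in electronic energy above the minimum at the reactant end of the path at ωB97M-V/def2-TZVP//B3LYP-D3(BJ)/def2-SVP in the gas phase that comes to 92.0 kcal/mol.

What remains is the product end, where the questions are where H4 now sits and what distance separates the two carbons that once shared a ring bond: at 99% of the stretch of the path in which the bonds change the electronic energy at B3LYP-D3(BJ)/def2-SVP in the gas phase is 65.6 kcal/mol above the minimum at the reactant end of the path, with C7-H4 at 1.11 Å (bond order 0.88), C4-H4 at 1.92 Å (0.05), C7-C4 at 2.74 Å (0.04).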